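The reaction `CC(C)C[C:5](=[CH2:1])[CH-:6][N+:8]#[C:2]C>>CC(C)C[C:5]1=[CH:6][N:8]=[C:2](C)[CH2:1]1` carries a methyl group on C2 and an isobutyl group on C5, while C1 is an unsubstituted methylene end and C6 bears one hydrogen and the formal negative charge. N8 holds the formal positive charge; it stands between C6 and C2 and is joined to C2 by a triple bond. As drawn, from left to right, this step is a 1,5-electrocyclisation of a C-vinyl nitrile ylide. C1 and C2 are the two ends of the chain C1, C5, C6, N8, C2, so a bond between them closes a ring. The product `C[C:2]1=[N:8][CH:6]=[C:5](CC(C)C)[CH2:1]1` contains a five-membered ring and has lost both formal charges. C2-C1 is the one new bond. In the same step C5-C1 drops to a single bond, C6-C5 rises to a double bond, and C2-N8 goes from a triple bond to a double bond.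

How far apart do the two ends stand at the saddle point? The optimised structure has C2-C1 measuring 2.45 Å at the transition state, and the ring closes with C2-C1 measuring 1.51 Å at the product end of the path. The saddle point is early. How far has the new bond come there, and what has happened along the rest of the chain? The charges are IAO charges and the bond orders are of Wiberg's kind, in the IAO basis, at B3LYP-D3(BJ)/def2-SVP. C2-C1 has covered 24% of the way to its product bond order at the transition state, and the saddle point holds C2-C1 with a bond order of 0.31. The carbon backbone shows C6-C5 with a bond order of 1.31 and C5-C1 with a bond order of 1.54. Around the nitrogen stand C2-N8 with a bond order of 1.93 and C6-N8 with a bond order of 1.38. Along the path the bonds change in one stage.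

What charge do the two ends carry as they meet? The calculation assigns C2 with a charge of -0.02 e at the reactant end of the path and C2 with a charge of 0.05 e at the transition state. The methylene end has C1 with a charge of -0.33 e at the reactant end of the path and C1 with a charge of -0.35 e at the transition state.

How high is the climb to this saddle point? What follows is free energy (harmonic, 1 M) at ωB97M-V/def2-TZVP on geometries from B3LYP-D3(BJ)/def2-SVP in the gas phase wherever nothing else is named, with each barrier counted from the minimum at the reactant end of the path. The calculation gives a 9.6 kcal/mol barrier in free energy (harmonic, 1 M) above the minimum at the reactant end of the path at ωB97M-V/def2-TZVP//B3LYP-D3(BJ)/def2-SVP in the gas phase. Does a surrounding continuum move the barrier? Going from the gas phase to the SMD (solvation model based on density) continuum model of acetonitrile at B3LYP-D3(BJ)/def2-SVP, in electronic energy, moves the barrier, counted from the reactant at its lowest located minimum, by 0.6 kcal/mol, which counts as about the same. Where does the step end? For the closed ring, the path ends with a reaction energy in free energy (harmonic, 1 M) between the minima at the two ends of the path at ωB97M-V/def2-TZVP//B3LYP-D3(BJ)/def2-SVP in the gas phase that comes to -48.6 kcal/mol.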